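What sits on the atoms that react? One molecule is `CC(=O)[N-:6][N+:8](C)=[CH2:9]`: an acetyl group stands on N6, which carries the negative formal charge, and a methyl group stands on N8, which carries the positive one. N8 is doubly bonded to C9, a methylene end. The other molecule is `CC(=O)N[CH:7]=[CH2:3]`: an acetamido group stands on C7, and C7 is doubly bonded to C3, a second methylene end.

What do the two molecules make? They make one molecule, `CC(=O)N[C@H:7]1[N:6](C(C)=O)[N:8](C)[CH2:9][CH2:3]1`.

As drawn, from left to right, this step is a 1,3-dipolar cycloaddition of an azomethine imine to an alkene.

Which bonds are new, and which are gone? Two bonds form: C9-C3 joins the two methylene ends, and N6-C7 joins the nitrogen with the acetyl group to the carbon with the acetamido group. C9-N8 drops to a single bond, and C3-C7 drops to a single bond. Both formal charges are gone on the product side.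

What does the product look like at the new bonds? It holds a saturated five-membered ring with two adjacent nitrogens. The ring runs through N6, N8, C9, C3 and C7. C7 now carries two nitrogens and one hydrogen, and it is the one stereocentre drawn. C9 and C3 are neighbouring ring methylene groups.

Reaction energies are differences between the separate, relaxed molecules of the two sides; only the level of the energy changes: the geometries are those of B3LYP-D3(BJ)/def2-SVP; electronic energies in the gas phase are used throughout.

For this step the calculation gives a reaction energy of -47.1 kcal/mol at B3LYP-D3(BJ)/def2-SVP and of -38.4 kcal/mol at B3LYP-D3(BJ)/def2-TZVP; the shift is +8.7 kcal/mol.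

In this class, with 238 steps counted, the median shift is +8.8 kcal/mol and eight of ten fall between +8.0 kcal/mol and +10.1 kcal/mol; this step is among those counted and lies inside that span.

Given a further step of the class, the class's rule gives its reaction energy at B3LYP-D3(BJ)/def2-TZVP as the one at B3LYP-D3(BJ)/def2-SVP plus 8.8 kcal/mol, usually to within 1.3 kcal/mol, that span's farthest reach from its median; what the margin covers is the shift's spread among the counted steps, not the error of either level.

Worked on this step, -47.1 kcal/mol plus 8.8 kcal/mol makes -38.3 kcal/mol; the value computed at B3LYP-D3(BJ)/def2-TZVP is -38.4 kcal/mol; 0.1 kcal/mol apart, inside the margin.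

How often such an estimate holds was counted on some computed cases of the class; for further cases it may hold less often.

On the same geometries the more reliable ωB97M-V/def2-TZVP gives this step a reaction energy of -49.2 kcal/mol.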